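Question: for the transfer of the acetyl group in `C#[C:3][C:8](C)=O.[OH:7][C:4]#[CH:6]>>C#[CH:3].C[C:8](=O)[CH:6]=[C:4]=[O:7]`, how high is the barrier, how long are C8-C3 and C8-C6 at the transition state, and where along the path does that transition state lie?

The forecaster could see the drawn structures, the list of bonds that change, the method and the medium. It could see no energy, no distance and no bond order from the calculation. The structures themselves say this much. To name the molecules: partner A is `[CH:6]#[C:4][OH:7]`, which bears H7, C4, C6 and O7, and partner B is `C#[C:3][C:8](C)=O`, which bears C3 and C8. H7 leaves O7 and goes to C3, so O7-H7 breaks and C3-H7 forms. The acetyl carbon C8 leaves C3 and goes to C6, so C8-C3 breaks and C8-C6 forms. The products are `C#[CH:3]` and `C[C:8](=O)[CH:6]=[C:4]=[O:7]`. The reacting atoms H7, O7, C4, C6, C8 and C3 close a ring of six atoms at the transition state.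

The forecaster reasoned that the changes would support one another around this ring. It pictured electron density passing from the oxygen end through C4 to C6 as H7 moves, and it thought that C6 would then attack C8. The bond from C8 to C3 was expected to loosen as C3 takes up H7. The forecaster judged that C8 could pass through an arrangement close to tetrahedral, supported by its own carbonyl oxygen. It expected a strong release of energy in the step, and it argued that this should pull the transition state toward the reactant side. The forecaster assumed that the starting complex would have to be rearranged into the cyclic shape at some cost. It also argued that four bond changes in one ring, with a proton going to carbon, should keep the barrier from being small. For the geometry, the forecaster expected the breaking C8-C3 bond to be stretched beyond a normal single bond and the forming C8-C6 contact to be the longer of the two. Its committed guess for the position of the transition state was central.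

Now the answer from the calculation, beginning with the geometry. In partner B the optimised structures have a C8-C3 distance of 1.48 Å at the reactant end of the path, and the same bond appears with a C8-C3 distance of 1.80 Å at the transition state. On this breaking bond, the forecast of 1.92 Å for C8-C3 came out 0.12 Å too long, which counts as a hit. The new carbon-carbon contact is the next distance to ask about. The saddle point has a C8-C6 distance of 2.46 Å, against a C8-C6 distance of 1.48 Å at the product end of the path. The blind forecast of 2.15 Å for C8-C6 at the transition state came out 0.31 Å too short. The hydrogen sits between its two neighbours with an O7-H7 distance of 1.47 Å and a C3-H7 distance of 1.19 Å.

How far has each bond come? A convention is needed here: charges are IAO charges and bond orders are Wiberg bond orders in the IAO basis, at B3LYP-D3(BJ)/def2-SVP. For the hydrogen transfer, O7-H7 has made 72% of its change in bond order at the transition state, and C3-H7 has made 68% of its change in bond order. For the acetyl transfer, C8-C3 has made 45% of its change in bond order, and C8-C6 has made 17% of its change in bond order. Between the two new bonds, C3-H7 is further along than C8-C6 at the transition state. Over the whole ring, the four forming and breaking bonds have made 51% of their change in bond order on average at the transition state, and the structure shows a synchronicity of 0.74 at the transition state. As to where the saddle point lies along the path, the blind forecast that the transition state would be central holds: this is a central transition state.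

The energies come next, and they too need a convention: unless something else is named, an energy here is an electronic energy at ωB97M-V/def2-TZVP on geometries from B3LYP-D3(BJ)/def2-SVP in the gas phase, and a barrier is counted from the complex of the two partners. Splitting the saddle point into its two molecules, the calculation finds 60.8 kcal/mol of electronic energy to distort partner A into its transition-state shape at B3LYP-D3(BJ)/def2-SVP in the gas phase. The other molecule needs 37.7 kcal/mol of electronic energy to distort partner B into its transition-state shape at B3LYP-D3(BJ)/def2-SVP in the gas phase. Set against these costs is an electronic interaction energy of -66.6 kcal/mol between the two distorted partners at the transition state at B3LYP-D3(BJ)/def2-SVP in the gas phase. Counted from the free molecules, this analysis yields a barrier in electronic energy above the separated molecules at B3LYP-D3(BJ)/def2-SVP in the gas phase that comes to 32.0 kcal/mol. From end to end the step has a reaction energy in electronic energy between the minima at the two ends of the path at ωB97M-V/def2-TZVP//B3LYP-D3(BJ)/def2-SVP in the gas phase that comes to -38.9 kcal/mol. The height asked for in the question is a barrier in electronic energy above the complex of the two partners at ωB97M-V/def2-TZVP//B3LYP-D3(BJ)/def2-SVP in the gas phase that comes to 48.5 kcal/mol. Regarding that height, the blind forecast of 31.0 kcal/mol for the barrier in electronic energy above the complex of the two partners at ωB97M-V/def2-TZVP//B3LYP-D3(BJ)/def2-SVP in the gas phase came out 17.5 kcal/mol too low.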